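In `C[N:2](C)[C:9](=O)C[NH:1][C:5](=O)O` a single methylene group separates two nitrogen-bearing carbonyl units. On one side stands the amide carbon C9, which carries its carbonyl oxygen and the nitrogen N2 with two methyl groups. On the other side stands N1, which keeps one hydrogen and is bonded to C5, the carbon of a carbamic acid group with a carbonyl oxygen and a hydroxyl group. The products are `O=[C:9]1C[NH:1]1` and `C[N:2](C)[C:5](=O)O`. In the ring product, N1 is joined to C9, and these two atoms close a ring of three atoms with the methylene carbon. In the other product the dimethylamino nitrogen N2 sits on the acid carbon C5. The two nitrogen atoms thus exchange their carbonyl partners: N1-C5 breaks and N2-C9 breaks, while N2-C5 forms and N1-C9 forms. At the saddle point the reacting atoms N1, C5, N2 and C9 make up a ring of four atoms. Two bonds form and two bonds break in the same step.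

How high is the barrier of such an exchange, and by how much does the number depend on the level at which the energy is evaluated? A convention is needed for the energies: the level is B3LYP-D3(BJ)/def2-SVP in the gas phase and the energies are given in electronic energy, unless something else is named; a barrier is counted from the minimum at the reactant end of the path. The saddle point and the minima on both sides were optimised at this level, and every other level enters as a single point on those structures. For the step itself the calculation finds an 83.6 kcal/mol barrier in electronic energy above the minimum at the reactant end of the path at B3LYP-D3(BJ)/def2-SVP in the gas phase. The products' end of the path is described by a reaction energy in electronic energy between the minima at the two ends of the path at B3LYP-D3(BJ)/def2-SVP in the gas phase that comes to 47.1 kcal/mol.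

What remains of these values once the dispersion term is left out? The single points then yield an 86.3 kcal/mol barrier in electronic energy above the minimum at the reactant end of the path at B3LYP/def2-SVP//B3LYP-D3(BJ)/def2-SVP in the gas phase. Stated as a shift, at B3LYP-D3(BJ)/def2-SVP, in electronic energy, the D3(BJ) dispersion term lowers the barrier, counted from the minimum at the reactant end of the path, by 2.7 kcal/mol. The accompanying value for the whole step is a reaction energy in electronic energy between the minima at the two ends of the path at B3LYP/def2-SVP//B3LYP-D3(BJ)/def2-SVP in the gas phase that comes to 47.1 kcal/mol.

What does the third level give for the same structures? Here the computed result is an 81.0 kcal/mol barrier in electronic energy above the minimum at the reactant end of the path at ωB97M-V/def2-TZVP//B3LYP-D3(BJ)/def2-SVP in the gas phase. The two ends of the path are separated by a reaction energy in electronic energy between the minima at the two ends of the path at ωB97M-V/def2-TZVP//B3LYP-D3(BJ)/def2-SVP in the gas phase that comes to 46.0 kcal/mol. As for the shift, set against B3LYP-D3(BJ)/def2-SVP, ωB97M-V/def2-TZVP//B3LYP-D3(BJ)/def2-SVP lowers the barrier, counted from the minimum at the reactant end of the path, by 2.6 kcal/mol, both in electronic energy in the gas phase.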